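Look at the ring before anything else. The reactant `O[N:4]1[NH:2][CH:5]=[N:9][CH2:6]1` is a five-membered ring with three nitrogens and two carbons. N4 carries a hydroxyl group and is bonded within the ring to N2 and to the methylene carbon C6. N2 bears a hydrogen and is joined to C5, and C5 is drawn with a double bond to N9. N9 in turn is joined to C6, which closes the ring. So C6 sits between two nitrogens, N4 and N9.

What happens in this step? Only one bond is cut: C6-N4 breaks, and no new bond takes its place. The ring therefore opens into a chain, `O/[N:4]=[NH+:2]\[CH:5]=[N:9]/[CH2-:6]`. As drawn, the chain has a negative formal charge on C6 and a positive one on N2, and N4-N2 rises to a double bond.

What would you expect from these drawings alone? A forecaster who saw only the structures reasoned that the electron pair of the cut bond would end up on C6. It reasoned that N4 would then draw on the lone pair of N2. The forecaster thought that the double bond next to C6 would spread the negative charge and soften the cost somewhat. It also thought that the hydroxyl group would help N4 take up the new double bond. Still, the forecaster argued that separated charges with no surroundings to steady them should make the opening strongly uphill. The transition state was therefore expected to come late, with the charge separation largely developed. The forecaster pictured one continuous bond rupture with no resting place on the way, so the path should run in one stage.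

Now walk along the path with me. Two conventions come ahead of the numbers. On energies: unless something else is named, an energy here is an electronic energy at B3LYP-D3(BJ)/def2-SVP in the gas phase, and a barrier is counted from the minimum at the reactant end of the path. On the bonding measures: the bond orders are of Wiberg's kind, in the IAO basis and the charges are IAO charges.

Where do you look? Keep your eye on the gap between the methylene carbon and the hydroxyl-bearing nitrogen. Close to the top of the climb, 49% into the stretch of the path in which the bonds change, the electronic energy at B3LYP-D3(BJ)/def2-SVP in the gas phase stands at 38.4 kcal/mol above the minimum at the reactant end of the path; C6-N4 is 2.42 Å long (bond order 0.42).

Where does the top itself lie? In the calculation, the transition state comes at 56% of the stretch of the path in which the bonds change. As to its position: the blind forecast that the transition state would be late holds: judged by how far the bond changes have come, the transition state is late.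

How high is the top? The path's own level yields a barrier of 38.9 kcal/mol in electronic energy above the minimum at the reactant end of the path at B3LYP-D3(BJ)/def2-SVP in the gas phase. A single-point energy on the same geometries returns a barrier of 49.9 kcal/mol in electronic energy above the minimum at the reactant end of the path at ωB97M-V/def2-TZVP//B3LYP-D3(BJ)/def2-SVP in the gas phase. For the height, the blind forecast of 42.0 kcal/mol for the barrier in electronic energy above the minimum at the reactant end of the path at B3LYP-D3(BJ)/def2-SVP in the gas phase was 3.1 kcal/mol too high.

What lies beyond the top? Follow the same two atoms to the product end of the stretch, where the chain is open: 99% into the stretch of the path in which the bonds change, the electronic energy at B3LYP-D3(BJ)/def2-SVP in the gas phase stands at 33.3 kcal/mol above the minimum at the reactant end of the path; C6-N4 is 3.07 Å long (bond order 0.18).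

One question is left, the shape of the profile. The blind forecast that the path would run in one stage holds: the path has a single stage.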